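Four bonds have to change in `C[C:8]1=[CH:4][C:5](=O)[C@:3]1(C)F>>C/[C:8]([CH:4]=[C:5]=O)=[C:3](\C)F`: C5-C3, C5-C4, C8-C3 and C4-C8.

The step drawn here, read from left to right, is an electrocyclic ring opening of a cyclobutenone to a vinylketene.

What is the starting molecule? The reactant `C[C:8]1=[CH:4][C:5](=O)[C@:3]1(C)F` is a four-membered ring of four carbons, linked C8 to C4, C4 to C5, C5 to C3 and C3 back to C8. The ring holds one double bond, between C8 and C4.

What sits on those atoms? C5 carries the carbonyl oxygen. C4 carries one hydrogen, and C8 a methyl group. C3 carries a methyl group and a fluorine atom, and with C5 and C8 as its other two neighbours it is the one stereocentre of the molecule.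

Which bond is lost? C5-C3 breaks, and it is the one bond that does: the carbonyl carbon parts from the carbon that bears the fluorine. The ring is open from here on, and the four carbons form a chain that runs C3, C8, C4, C5.

What is new in the product `C/[C:3](F)=[C:8](\C)[CH:4]=[C:5]=O`? C5-C4 rises to a double bond, which gives the ketene unit, with C4 still bearing its hydrogen and C5 its oxygen. C8-C3 rises to a double bond, with the methyl group on C8 and the methyl group and fluorine on C3. As drawn, the two methyl groups stand on the same side of this new alkene, and C3 has lost its stereocentre. C4-C8 drops to a single bond, and this bond links the ketene unit to the alkene.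

Barriers from the reactant at its lowest located minimum, in electronic energy, in the gas phase, on geometries optimised at B3LYP-D3(BJ)/def2-SVP.

-0.7 kcal/mol: by so much this step's barrier moves from B3LYP-D3(BJ)/def2-SVP, 34.9 kcal/mol, to B3LYP-D3(BJ)/def2-TZVP, 34.2 kcal/mol.

Its class, 578 steps computed alike, has a median of -1.3 kcal/mol for that change, with eight of ten from -2.1 kcal/mol to -0.7 kcal/mol: this step lies at the upper edge of that span.

The barrier at B3LYP-D3(BJ)/def2-SVP with the class's median added came within 0.8 kcal/mol of the barrier at B3LYP-D3(BJ)/def2-TZVP in eight of ten or more of these steps: allow for as much on a next step of the class.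

Held against this step: the sum, 33.6 kcal/mol, lies 0.6 kcal/mol from the barrier at B3LYP-D3(BJ)/def2-TZVP, 34.2 kcal/mol: inside the allowance.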